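`[H]/[N:3]=[C:9](\O)C(C)[CH:8](N)[OH:5]`

Two bonds have to be made here, C9-H8 and N3-H5, and two have to be broken, C8-H8 and O5-H5. The starting material is `[H]/[N:3]=[C:9](\O)C(C)[CH:8](N)[OH:5]`. It carries a carbon-nitrogen double bond at C9 and, two carbons along the chain, a carbon C8 that holds an amino group, a hydroxyl group and the hydrogen H8. The product is `CC([CH:9](O)[NH2:3])[C:8](N)=[O:5]`. In it C8 has become the carbonyl carbon of an amide and C9 is a saturated carbon with an amino group, a hydroxyl group and the former H8.

Read from the drawings, one end of the molecule hands two hydrogens to the other end. H8 travels from carbon to carbon, H5 from oxygen to nitrogen. C8-O5 rises to a double bond and C9-N3 drops to a single bond. At the saddle point the reacting atoms form a ring of six atoms: C8, H8, C9, N3, H5 and O5.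

The saddle point and the minima on both sides of it were optimised at B3LYP-D3(BJ)/def2-SVP; the other levels are single points on those geometries. A word on bookkeeping comes before any energy: what follows is electronic energy at B3LYP-D3(BJ)/def2-SVP in the gas phase wherever nothing else is named, with each barrier counted from the minimum at the reactant end of the path.

What does a synthetic chemist want to know from such a result? How high is the barrier for this double hydrogen shift, and how much does the answer depend on the level chosen? What does the dispersion term do to it?

The shifts come before the barriers. For the dispersion correction, at B3LYP-D3(BJ)/def2-SVP, in electronic energy, the D3(BJ) dispersion term moves the barrier, counted from the minimum at the reactant end of the path, by 0.8 kcal/mol, which counts as about the same. Then the level with the other basis set: set against B3LYP-D3(BJ)/def2-SVP, ωB97M-V/def2-TZVP//B3LYP-D3(BJ)/def2-SVP raises the barrier, counted from the minimum at the reactant end of the path, by 5.9 kcal/mol, both in electronic energy in the gas phase.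

Now the barriers themselves: with the saddle point and the minima on both sides kept as optimised at B3LYP-D3(BJ)/def2-SVP, the barrier in electronic energy above the minimum at the reactant end of the path in the gas phase comes to 48.8 kcal/mol at B3LYP-D3(BJ)/def2-SVP, 49.6 kcal/mol at B3LYP/def2-SVP and 54.7 kcal/mol at ωB97M-V/def2-TZVP.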